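Which groups sit at the reacting atoms of `[N-:3]=[N+:8]=[O:2].COC(=O)[C:5](OC(C)=O)=[CH2:9]>>COC(=O)[C@@:5]1(OC(C)=O)[N:3]=[N:8][O:2][CH2:9]1`? C5, the inner carbon of the alkene, carries a methyl ester group and an acetoxy group. C9, its partner across the double bond, is a methylene end with two hydrogens. In the other molecule the chain runs N3, N8, O2: N3 at one end bears the formal negative charge, N8 in the middle bears the formal positive charge, and O2 at the other end is doubly bonded to N8.

As drawn, from left to right, this step is a 1,3-dipolar cycloaddition of nitrous oxide to an alkene.

Which bonds change? Two bonds form: O2-C9 joins the oxygen end to the methylene carbon, and N3-C5 joins the nitrogen end to the substituted carbon. O2-N8 drops to a single bond, and C9-C5 drops to a single bond.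

What is new in the product? It holds a five-membered ring, and neither nitrogen has a formal charge. C5 now bears four different groups and is a stereocentre, drawn as one configuration. C9 now bears oxygen.

Gas phase, electronic energies, barriers from the separated molecules; the geometries come from B3LYP-D3(BJ)/def2-SVP.

From B3LYP-D3(BJ)/def2-SVP to B3LYP-D3(BJ)/def2-TZVP this step's barrier goes from 26.4 kcal/mol to 29.8 kcal/mol: by +3.4 kcal/mol.

Among the 79 steps of its class computed alike the median move is +3.5 kcal/mol; between +3.0 kcal/mol and +4.1 kcal/mol lie eight of ten: this step lies inside that span.

What to allow for on a next step of this class computed alike: 0.6 kcal/mol around the barrier at B3LYP-D3(BJ)/def2-SVP with the class's median added, as in eight of ten or more of these steps.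

If nothing is added, this step's barrier at B3LYP-D3(BJ)/def2-SVP is 3.4 kcal/mol off the one at B3LYP-D3(BJ)/def2-TZVP; adding the median gives 29.9 kcal/mol and leaves 0.1 kcal/mol: within the allowance.

This step is one of the 79 steps counted.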